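`CC(C)C/[CH:3]=[CH:7]/[CH2:1][B:5]1OCCO1>>CC(C)C[C@@H:3]([CH:7]=[CH2:1])[B:5]1OCCO1`

`Brc1ccc(/[CH:3]=[CH:7]/[CH2:1][B:5]2OCCO2)cc1>>Brc1ccc([C@H:3]([CH:7]=[CH2:1])[B:5]2OCCO2)cc1`

One class holds both reactions shown: taken from left to right as drawn, either one is a 1,3-borotropic shift of an allylboron compound.

The single change between the two structures is the group on C3: an isobutyl group in the isobutyl member, a 4-bromophenyl group in the 4-bromophenyl member. On the left-hand side of each reaction, B5 is bonded to the methylene carbon C1, C1 to C7, and C7 by a double bond to C3, which carries the varied group and one hydrogen. On the right-hand side of each reaction, B5 is bonded to C3, and C7 and C1 form a vinyl group on C3, with C1 as a methylene end. The right-hand side has the bond B5-C3, which the left-hand side lacks, and the bond B5-C1 of the left-hand side is gone. In the same reaction, C1-C7 rises to a double bond and C7-C3 drops to a single bond. On the right-hand side, C3 bears four different substituents: hydrogen, the boron atom B5, the vinyl group and the varied group. The varied group stands directly on C3, an atom whose bonds change, on both sides of either reaction. In the isobutyl member it is joined to C3 through its methylene carbon, and the carbon next to that one carries two methyl groups. In the 4-bromophenyl member a carbon of the benzene ring is bonded to C3, and the bromine atom sits on the ring carbon opposite that one, away from the atoms whose bonds change.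

A reaction energy is, for both members, the difference between the reactant and the product, each at its lowest located minimum, left-hand side subtracted from right-hand side; which member has the lower, that is the more negative, reaction energy is said only for differences above 1.0 kcal/mol; the reaction energies compared come from the single level B3LYP-D3(BJ)/def2-SVP, for the gas phase; the same structures, optimised at B3LYP-D3(BJ)/def2-SVP, are used for both kinds of energy, and the harmonic frequencies come from that level; the conditions behind a free energy are an ideal gas at 1 atm for each molecule, and 298.15 K.

For the reaction energy in electronic energy the calculation returns 2.5 kcal/mol for the isobutyl member and 6.1 kcal/mol for the 4-bromophenyl member: a difference of 3.6 kcal/mol, and the isobutyl member lies lower.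

Taken in free energy, the reaction energy is 4.7 kcal/mol in the isobutyl member's case and 5.7 kcal/mol in the 4-bromophenyl member's; the two differ by 1.0 kcal/mol: too close to call.

Subtracting the isobutyl member's reaction energy from the 4-bromophenyl member's gives the energy of a formal exchange: the 4-bromophenyl member's reaction forwards, the isobutyl member's backwards.

The shifts from electronic energy to free energy are +2.2 kcal/mol (the isobutyl member) and -0.4 kcal/mol (the 4-bromophenyl member): the difference goes from +3.6 kcal/mol to +1.0 kcal/mol, a change of 2.6 kcal/mol.

In this class, where 88 pairs of 89 reactions are counted, the median shift of a reaction energy is 0.7 kcal/mol in size, the median change of a difference 1.5 kcal/mol; eight in ten differences change by 2.0 kcal/mol or less; for the 69 pairs that can be ranked in electronic energy, the ranking in free energy is the same in 63, reversed in none and too close to call in 6; this pair was itself counted.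

For a pair of the class that was not counted, take the difference in free energy to be its value in electronic energy: within 2.0 kcal/mol of that value eight times out of ten; in 63 of the 69 ranked pairs the lower member stays the same; here the difference is no steadier than a single reaction energy, whose median shift is 0.7 kcal/mol against 1.5 kcal/mol; whether the harmonic treatment is right in itself, these counts do not say.

In this pair the difference changes by 2.6 kcal/mol, outside the rule's 2.0 kcal/mol; in electronic energy the lower reaction energy belongs to the isobutyl member; in free energy the call is too close.

How often such an estimate holds was counted on some computed cases of the class; for further cases it may hold less often.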